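I read the drawing before anything else: `C[Si](C)(C)[N:7]=[N+:8]=[N-:4].O=C(C(F)(F)F)[CH:1]=[CH2:3]>>C[Si](C)(C)[N:7]1[N:8]=[N:4][C@H:1](C(=O)C(F)(F)F)[CH2:3]1`. A silicon atom with three methyl groups sits on N7. A carbonyl carrying a trifluoromethyl group sits on C1. C3 is a bare methylene end. The new bonds are N7-C3 and N4-C1. C3-C1 drops to a single bond, and so does N7-N8. The product is a five-membered ring.

The step drawn here, read from left to right, is a 1,3-dipolar cycloaddition of an azide to an alkene.

How high should the climb be? The forecaster reasoned that the carbonyl should make the alkene strongly electron-poor. Such an alkene should lower the barrier against a plain olefin. The forecaster argued that azides are sluggish dipoles. And how far down should the step go? The forecaster reasoned that two pi bonds are traded for two sigma bonds in a stable ring. It reasoned that the azide should give back part of that gain. The forecaster expected a negative reaction energy from the separated molecules.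

Now I need an energy. Energies are given in electronic energy at ωB97M-V/def2-TZVP//B3LYP-D3(BJ)/def2-SVP in the gas phase and a barrier is counted from the separated molecules, unless something else is named. The calculation gives a 14.5 kcal/mol barrier at ωB97M-V/def2-TZVP//B3LYP-D3(BJ)/def2-SVP in the gas phase, in electronic energy, above the separated molecules. The blind forecast of 15.0 kcal/mol for the barrier in electronic energy above the separated molecules at ωB97M-V/def2-TZVP//B3LYP-D3(BJ)/def2-SVP in the gas phase proved 0.5 kcal/mol too high, which counts as a hit.

Next comes the zero. The two partners also form a complex, and I can start the count there. From that start I get a 20.9 kcal/mol barrier at ωB97M-V/def2-TZVP//B3LYP-D3(BJ)/def2-SVP in the gas phase, in electronic energy, above the complex of the two partners. I want the gap between the two zeros on the geometry's own level. Counted from the complex of the two partners the barrier in electronic energy at B3LYP-D3(BJ)/def2-SVP in the gas phase is 10.1 kcal/mol higher than counted from the separated molecules. The depth of the complex is no sharp number here: in a double-zeta basis close partners borrow each other's basis functions, and that lowers both the complex and the transition state by a few kcal/mol against the separated molecules.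

Now I keep the structures and change only the level. Level after level on the same structures (the saddle point and the minima on both sides, from B3LYP-D3(BJ)/def2-SVP), the barrier in electronic energy above the separated molecules in the gas phase reads 8.6 kcal/mol at B3LYP-D3(BJ)/def2-SVP, 16.3 kcal/mol at B3LYP/6-31G(d), 7.7 kcal/mol at PBE0-D3(BJ)/def2-SVP, 11.7 kcal/mol at PBE0-D3(BJ)/def2-TZVP and 14.5 kcal/mol at ωB97M-V/def2-TZVP. I set each new level against the geometry's own. In electronic energy in the gas phase, the change from B3LYP-D3(BJ)/def2-SVP to B3LYP/6-31G(d)//B3LYP-D3(BJ)/def2-SVP raises the barrier, counted from the separated molecules, by 7.7 kcal/mol. Then I take the other functional, in electronic energy in the gas phase, the change from B3LYP-D3(BJ)/def2-SVP to PBE0-D3(BJ)/def2-SVP//B3LYP-D3(BJ)/def2-SVP moves the barrier, counted from the separated molecules, by 0.9 kcal/mol: the two values count as about the same. Its triple-zeta partner comes next: in electronic energy in the gas phase, the change from B3LYP-D3(BJ)/def2-SVP to PBE0-D3(BJ)/def2-TZVP//B3LYP-D3(BJ)/def2-SVP raises the barrier, counted from the separated molecules, by 3.1 kcal/mol.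

The continuum solvents come last. I take one solvent with its two models. Going from the gas phase to a conductor-like polarizable continuum model of acetonitrile at B3LYP-D3(BJ)/def2-SVP, in electronic energy, moves the barrier, counted from the separated molecules, by 0.6 kcal/mol: the two values count as about the same. Likewise, going from the gas phase to the SMD (solvation model based on density) continuum model of acetonitrile at B3LYP-D3(BJ)/def2-SVP, in electronic energy, moves the barrier, counted from the separated molecules, by 0.6 kcal/mol: the two values count as about the same. Then I turn to the other solvent. Going from the gas phase to a conductor-like polarizable continuum model of toluene at B3LYP-D3(BJ)/def2-SVP, in electronic energy, moves the barrier, counted from the separated molecules, by 0.4 kcal/mol: the two values count as about the same. Its second model is the last one to check: going from the gas phase to the SMD (solvation model based on density) continuum model of toluene at B3LYP-D3(BJ)/def2-SVP, in electronic energy, moves the barrier, counted from the separated molecules, by 0.7 kcal/mol: the two values count as about the same.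

Now I follow the step to its end. The step has a reaction energy of -20.7 kcal/mol at ωB97M-V/def2-TZVP//B3LYP-D3(BJ)/def2-SVP in the gas phase, in electronic energy, between the separate, relaxed molecules of the two sides. The blind forecast of -30.0 kcal/mol for the reaction energy in electronic energy between the separate, relaxed molecules of the two sides at ωB97M-V/def2-TZVP//B3LYP-D3(BJ)/def2-SVP in the gas phase proved 9.3 kcal/mol too low. The path has a reaction energy of -14.4 kcal/mol at ωB97M-V/def2-TZVP//B3LYP-D3(BJ)/def2-SVP in the gas phase, in electronic energy, between the minima at the two ends of the path. It also has a reaction energy of -8.5 kcal/mol at B3LYP-D3(BJ)/def2-SVP in the gas phase, in electronic energy, between the minima at the two ends of the path.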